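Nothing is taken on trust here, so begin where no bond has yet changed. Two molecules stand apart: `C/[N+:2]([CH2-:6])=[CH:1]/C#N` and `C/[CH:9]=[CH:8]/C=O`. In the first, N2 carries a formal positive charge and a methyl group, C6 is a methylene end with a formal negative charge, and C1 bears a hydrogen and the cyano group. In the second, C9 bears a methyl group and C8 bears the aldehyde group. The product is `C[N:2]1[CH2:6][C@@H:9](C)[C@H:8](C=O)[C@@H:1]1C#N`, a ring of five atoms as drawn.

What has to happen to get there can be read from the drawings. C1-C8 forms. C6-C9 forms. C8-C9 drops to a single bond. The remaining ring atoms are N2 and its neighbours, already joined in the first molecule, and there C1-N2 also drops to a single bond. The saddle point that the calculation located has the exo shape, with the enal s-trans.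

That leaves open what no drawing tells. How many stages does the path have? Where on it does the transition state lie? How high is the barrier? And where do the four carbon atoms stand at chosen points along the way?

Before any number is accepted, its meaning has to be fixed. On bonding, bond orders are Wiberg bond orders in the IAO basis. On energies, unless something else is named, an energy here is an electronic energy at B3LYP-D3(BJ)/def2-SVP in the gas phase, and a barrier is counted from the complex of the two partners.

Start with the number of stages, which decides how many saddle points need to be searched for. In the calculation, the path runs in one stage.

Now look near the reactant end at the two carbon-carbon gaps that must close, and ask what has already been paid. The computed path shows that at 3% of the stretch of the path in which the bonds change the electronic energy at B3LYP-D3(BJ)/def2-SVP in the gas phase is 7.7 kcal/mol above the complex of the two partners, with C1-C8 at 2.97 Å (bond order 0.04), C6-C9 at 2.77 Å (0.07).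

The next thing to know is the place of the top. According to the calculation, the transition state lies at 34% of the stretch of the path in which the bonds change. Measured on the bonds themselves, judged by how far the bond changes have come, the transition state is early.

Beyond the top, the same two gaps deserve a second look, together with the energy. There, at 51% of the stretch of the path in which the bonds change the electronic energy at B3LYP-D3(BJ)/def2-SVP in the gas phase is 7.1 kcal/mol above the complex of the two partners, with C1-C8 at 2.48 Å (bond order 0.35), C6-C9 at 1.93 Å (0.67).

A sceptic then asks for one mark per bond, the place where each has come to the middle of its change. For the bond at the methylene end, C6-C9 is half changed at 42% of the stretch of the path in which the bonds change. For the bond at the carbon that bears the cyano group, C1-C8 is half changed at 64% of that stretch.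

What remains is the height of the top, and whether one method alone is to be believed. The path's own method yields an 11.6 kcal/mol barrier in electronic energy above the complex of the two partners at B3LYP-D3(BJ)/def2-SVP in the gas phase. A second method on the same geometries returns a 12.4 kcal/mol barrier in electronic energy above the complex of the two partners at ωB97M-V/def2-TZVP//B3LYP-D3(BJ)/def2-SVP in the gas phase.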